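Nothing about this reaction is taken on trust here; each claim waits for its number. Begin with what the drawings show. One partner, `CC(=O)[C:6]#[N+:8][O-:5]`, is a chain of three reacting atoms: C6, triply bonded to N8, which carries a formal positive charge, and O5 at the end with a formal negative charge. An acetyl group sits on C6. The other partner, `COC[C:2]#[C:4]C`, is an alkyne. Its carbon C4 bears a methyl group, and its carbon C2 bears a methoxymethyl group.

The product is `COC[c:2]1[o:5][n:8][c:6](C(C)=O)[c:4]1C`, a ring of five atoms in which the acetyl group is still on C6, the methyl group still on C4 and the methoxymethyl group still on C2. Reading the two sides against each other, two bonds form. C6-C4 forms between the acetyl-bearing carbon and the methyl-bearing carbon. O5-C2 forms between the terminal oxygen and the carbon next to the ether arm. The triple bonds of both partners are drawn with a reduced order in the ring.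

That is all the drawings tell. What remains open? How high is the top of the path? Where on the path does it lie? How long are the two new bonds there, and how much bond is in them? Do the bonds change in one go or in separate stages? And where do the atoms and the energy stand at the product end?

A sceptic needs conventions fixed ahead of any number. On the energies: what follows is electronic energy at B3LYP-D3(BJ)/def2-SVP in the gas phase wherever nothing else is named, with each barrier counted from the complex of the two partners. On the bonds: bond orders are Wiberg bond orders in the IAO basis.

Now the position of the top. In the calculation, the transition state lies at 21% of the stretch of the path in which the bonds change. The things to look at in the molecule there are the two gaps, from C6 to C4 and from O5 to C2, that close the ring of five reacting atoms. 21% into the stretch of the path in which the bonds change, the electronic energy at B3LYP-D3(BJ)/def2-SVP in the gas phase stands at 14.9 kcal/mol above the complex of the two partners; C6-C4 is 2.27 Å long (bond order 0.25), O5-C2 is 2.41 Å long (0.16). As a verdict on that position, judged by how far the bond changes have come, the transition state is early.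

How much does the height depend on the method used? The path itself has a 14.9 kcal/mol barrier in electronic energy above the complex of the two partners at B3LYP-D3(BJ)/def2-SVP in the gas phase. A second energy evaluation on the same geometry yields a 17.1 kcal/mol barrier in electronic energy above the complex of the two partners at ωB97M-V/def2-TZVP//B3LYP-D3(BJ)/def2-SVP in the gas phase.

Next comes the question of stages, which needs a look at the whole course of the bond changes. For the shape, along the path the bonds change in one stage. For each new bond a midpoint of its change can be located. C6-C4 reaches half of its change at 43% of the stretch of the path in which the bonds change. O5-C2 reaches half of its change at 58% of that stretch.

The remaining question concerns the product end, where the two contacts are to be judged as ring bonds, by length and by bond order, and where the energy is to be read against the same zero. 97% into the stretch of the path in which the bonds change, the electronic energy at B3LYP-D3(BJ)/def2-SVP in the gas phase stands at 58.2 kcal/mol below the complex of the two partners; C6-C4 is 1.49 Å long (bond order 1.14), O5-C2 is 1.47 Å long (1.02).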